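What does it cost to open the three-membered ring of this molecule? The step in question is `N#C[C:4]1(C#N)[CH2:9][N:2]1c1ccc(-c2ccoc2)cc1>>N#C[C-:4](C#N)[N+:2](c1ccc(-c2ccoc2)cc1)=[CH2:9]`. The step drawn here, read from left to right, is a ring opening of an aziridine to an azomethine ylide.

The reactant contains a three-membered ring with one nitrogen and two carbons. N2 is the ring nitrogen, and it carries a phenyl ring that in turn bears a furan ring at the para position. C4 is a ring carbon with two cyano groups on it, and C9 is the methylene carbon of the ring. Comparing the two sides of the arrow, the ring is gone and one bond breaks: C4-C9. N2 stays bonded to both carbons. On the product side, N2 carries a formal positive charge and C4 a formal negative charge, and C4 keeps both of its cyano groups. N2-C9 rises to a double bond.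

The drawing leaves several matters open. How far have the two carbons moved apart at the transition state? How much bond order remains between them, and has N2-C9 picked up double-bond character by then? What happens to the charge on the two carbons as they part? And where between the two ends of the path does the transition state lie?

The carbon-carbon distance is the direct measure of the opening: the optimised structures show C4-C9 measuring 1.52 Å at the reactant end of the path and C4-C9 measuring 2.00 Å at the transition state. By bond order is meant the Wiberg bond order in the IAO basis, by charge the IAO charge, at B3LYP-D3(BJ)/def2-SVP. In these terms, the transition state has a bond order of 0.52 for C4-C9 at the transition state and a bond order of 1.23 for N2-C9. C4-C9 has made 57% of its change in bond order. Where, then, does this structure stand between reactant and product? The transition state is central. Does anything interrupt the passage from one end to the other? The path has a single stage.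

The charges come next, with the formal negative charge of the product, drawn on C4, in mind. The path runs from C4 with a charge of 0.05 e at the reactant end of the path to C4 with a charge of -0.04 e at the transition state. The other carbon of the breaking bond passes from C9 with a charge of -0.12 e at the reactant end of the path to C9 with a charge of -0.10 e at the transition state.

The energy remains. The level is ωB97M-V/def2-TZVP//B3LYP-D3(BJ)/def2-SVP in the gas phase and the energies are given in free energy (harmonic, 1 M), unless something else is named; a barrier is counted from the reactant at its lowest located minimum. How high is the climb? Opening the ring takes a 30.6 kcal/mol barrier in free energy (harmonic, 1 M) above the reactant at its lowest located minimum at ωB97M-V/def2-TZVP//B3LYP-D3(BJ)/def2-SVP in the gas phase. And where does the step end? The opened form comes with a reaction energy of 5.9 kcal/mol in free energy (harmonic, 1 M) between the separate, relaxed molecules of the two sides at ωB97M-V/def2-TZVP//B3LYP-D3(BJ)/def2-SVP in the gas phase.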